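I start with the drawing, `CC(N)([NH2:5])[CH:6]1[O:4][CH:1]1C`. There is a three-membered ring made of C1, O4 and C6. C1 carries a methyl group and a hydrogen. C6 carries a hydrogen and a quaternary carbon. That quaternary carbon holds a methyl group and two amino groups. One of these two nitrogens is N5. So N5 stands two bonds away from C6 and three bonds away from C1.

Now the product, `C[C@@]1(N)[NH2+:5][C@@H:1](C)[C@@H:6]1[O-:4]`. N5 is bonded to C1. O4 is bonded to C6 alone and is drawn with a negative charge. N5 keeps both hydrogens and is drawn with a positive charge. I count the new ring: N5, C1, C6 and the quaternary carbon. Four atoms. The other amino group is untouched, and so are both methyl groups.

I write down the changes. C1-N5 forms. C1-O4 breaks. No hydrogen moves. The reacting atoms at the saddle point are N5, C1, O4, C6 and the quaternary carbon, which closes a ring of five atoms.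

What is open? Do the two bonds at C1 change in one go, or one after the other? Where on the path does the top lie? How high is it?

I need conventions before I walk. For the bookkeeping of bonds, by bond order is meant the Wiberg bond order in the IAO basis. For the energies, what follows is electronic energy at B3LYP-D3(BJ)/def2-SVP in the gas phase wherever nothing else is named, with each barrier counted from the minimum at the reactant end of the path.

I begin at the reactant end and look at C1, with the oxygen on one side and the nitrogen on the other. The calculation gives the following state of C1: at 1% of the stretch of the path in which the bonds change the electronic energy at B3LYP-D3(BJ)/def2-SVP in the gas phase is 23.1 kcal/mol above the minimum at the reactant end of the path, with C1-N5 at 2.62 Å (bond order 0.02), C1-O4 at 1.61 Å (0.84).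

Next I want the order of events at C1. Which of its two partners moves ahead? According to the calculation, along the path C1-N5 lags behind C1-O4. I pin this down for each bond. For the oxygen side, C1-O4 reaches half of its change at 47% of the stretch of the path in which the bonds change. For the nitrogen side, C1-N5 reaches half of its change at 66% of that stretch.

Now the top. Where is it? The calculation says that the transition state lies at 62% of that stretch. I look at both distances from C1 there, and I find that at 62% of the stretch of the path in which the bonds change the electronic energy at B3LYP-D3(BJ)/def2-SVP in the gas phase is 45.7 kcal/mol above the minimum at the reactant end of the path, with C1-N5 at 2.10 Å (bond order 0.40), C1-O4 at 2.17 Å (0.36).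

Is there a rest along the way, a dip between the two events? By the calculation, the path has a single stage.

I go on to the product end. The thing to look at now is the four-membered ring and the oxygen left on C6. The calculation shows that at 98% of the stretch of the path in which the bonds change the electronic energy at B3LYP-D3(BJ)/def2-SVP in the gas phase is 35.3 kcal/mol above the minimum at the reactant end of the path, with C1-N5 at 1.69 Å (bond order 0.81), C1-O4 at 2.38 Å (0.11).

That leaves the height. From the path itself the calculation gives a 45.7 kcal/mol barrier in electronic energy above the minimum at the reactant end of the path at B3LYP-D3(BJ)/def2-SVP in the gas phase. On the same geometries, the second treatment gives a 49.8 kcal/mol barrier in electronic energy above the minimum at the reactant end of the path at ωB97M-V/def2-TZVP//B3LYP-D3(BJ)/def2-SVP in the gas phase.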